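`COC(=O)O[C@H]1C[C@H:9]2[CH:5]=[N:4][C@:7]1(C)[N:2]=[N:6]2`

In the reactant, two bridgehead carbons, C7 and C9, are joined by three two-atom bridges: an azo unit N2-N6, an imine unit with N4 on C7 and C5 on C9, and a saturated two-carbon bridge. C7 carries a methyl group, and C9 carries a hydrogen. The carbonate ester group stands on the saturated bridge, on the carbon next to C7. The reaction as drawn is `COC(=O)O[C@H]1C[C@H:9]2[CH:5]=[N:4][C@:7]1(C)[N:2]=[N:6]2>>COC(=O)O[C@H]1C[CH:9]=[CH:5][N:4]=[C:7]1C.[N:6]#[N:2]`.

As drawn, from left to right, this step is a retro-Diels-Alder loss of dinitrogen from the bicyclic adduct of an azine and an alkene.

Reading the drawing, C7-N2 and N6-C9 break, and N2-N6 rises to a triple bond as dinitrogen leaves. C7-N4 and C9-C5 rise to double bonds, and C5-N4 drops to a single bond. The remaining product is a six-membered ring that keeps the methyl group and the carbonate ester group.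

From these structures one would expect the imine pi electrons to shift in concert with the two breaking sigma bonds, with no biradical intermediate. The forecaster reasoned that the growing triple bond and the two new pi bonds should bring the transition state early. The forecaster reasoned that the cost would come from two sigma bonds to carbon breaking together. The methyl group on C7 should help the forming double bond somewhat, and the carbonate ester should matter little. For the overall energy, the forecaster expected dinitrogen formation and the opening of the cage to carry the step downhill, with the conjugated ring adding further stability.

To put numbers on this, what follows is electronic energy at ωB97M-V/def2-TZVP on geometries from B3LYP-D3(BJ)/def2-SVP in the gas phase wherever nothing else is named, with each barrier counted from the reactant at its lowest located minimum. The calculation finds a barrier of 10.2 kcal/mol in electronic energy above the reactant at its lowest located minimum at ωB97M-V/def2-TZVP//B3LYP-D3(BJ)/def2-SVP in the gas phase. On the height of the climb, the blind forecast of 30.0 kcal/mol for the barrier in electronic energy above the reactant at its lowest located minimum at ωB97M-V/def2-TZVP//B3LYP-D3(BJ)/def2-SVP in the gas phase lies 19.8 kcal/mol over the calculated value.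

The path itself offers a second zero, which yields a barrier of 10.2 kcal/mol in electronic energy above the minimum at the reactant end of the path at ωB97M-V/def2-TZVP//B3LYP-D3(BJ)/def2-SVP in the gas phase.

Turning to the level of theory, on the geometries optimised at B3LYP-D3(BJ)/def2-SVP, the saddle point's and those of the minima on both sides, the barrier in electronic energy above the reactant at its lowest located minimum in the gas phase comes to 6.7 kcal/mol at B3LYP-D3(BJ)/def2-SVP, 9.4 kcal/mol at PBE0-D3(BJ)/def2-TZVP, 10.3 kcal/mol at ωB97X-D/def2-TZVP and 10.2 kcal/mol at ωB97M-V/def2-TZVP. Against the geometry's own level, going from B3LYP-D3(BJ)/def2-SVP to PBE0-D3(BJ)/def2-TZVP//B3LYP-D3(BJ)/def2-SVP, in electronic energy in the gas phase, raises the barrier, counted from the reactant at its lowest located minimum, by 2.7 kcal/mol. In the same comparison, going from B3LYP-D3(BJ)/def2-SVP to ωB97X-D/def2-TZVP//B3LYP-D3(BJ)/def2-SVP, in electronic energy in the gas phase, raises the barrier, counted from the reactant at its lowest located minimum, by 3.6 kcal/mol.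

The continuum media remain. Here, going from the gas phase to a conductor-like polarizable continuum model of acetonitrile at B3LYP-D3(BJ)/def2-SVP, in electronic energy, raises the barrier, counted from the reactant at its lowest located minimum, by 1.9 kcal/mol. With a second model of the same medium, going from the gas phase to the SMD (solvation model based on density) continuum model of acetonitrile at B3LYP-D3(BJ)/def2-SVP, in electronic energy, raises the barrier, counted from the reactant at its lowest located minimum, by 2.4 kcal/mol. With a different medium, going from the gas phase to the SMD (solvation model based on density) continuum model of toluene at B3LYP-D3(BJ)/def2-SVP, in electronic energy, raises the barrier, counted from the reactant at its lowest located minimum, by 1.1 kcal/mol.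

The path ends with a -36.1 kcal/mol reaction energy in electronic energy between the minima at the two ends of the path at ωB97M-V/def2-TZVP//B3LYP-D3(BJ)/def2-SVP in the gas phase. It also shows a -35.0 kcal/mol reaction energy in electronic energy between the minima at the two ends of the path at B3LYP-D3(BJ)/def2-SVP in the gas phase. The step carries a -34.2 kcal/mol reaction energy in electronic energy between the separate, relaxed molecules of the two sides at ωB97M-V/def2-TZVP//B3LYP-D3(BJ)/def2-SVP in the gas phase. The blind forecast of -45.0 kcal/mol for the reaction energy in electronic energy between the separate, relaxed molecules of the two sides at ωB97M-V/def2-TZVP//B3LYP-D3(BJ)/def2-SVP in the gas phase lies 10.8 kcal/mol under the calculated value.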